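Carbon dioxide meets a three-membered ring that carries a hydroxyl group and two methyl groups: `O=[C:5]=[O:10].C[C:11]1([CH3:8])[N:2]=[C:1]1[OH:4]>>O=[C:5]([OH:10])[OH:4].C[C:11]([C:1]#[N:2])=[CH2:8]`. How high is the barrier, and is the transition state early, central or late? The energies are electronic energies at B3LYP-D3/TZVP in the gas phase, each side as the set optimised it, each molecule on its own: the energies and the saddle point come from the RGD1 data set, which assigned the saddle point to this reaction with a trained classifier and reports no path followed from it at a DFT level. Ours are the bond orders (Wiberg, IAO basis) and the IAO charges, at B3LYP-D3(BJ)/def2-SVP on the set's geometries.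

The solution begins with the drawn structures. In `C[C:11]1([CH3:8])[N:2]=[C:1]1[OH:4]` the ring holds C11, N2 and C1; C1 bears the hydroxyl oxygen O4, and C11 bears the methyl carbon C8 with H8. In the products O4 sits on C5 of carbonic acid and the former H8 on O10, while C1 and N2 make up a cyano group on C11. Two bonds form, C5-O4 and O10-H8. Three bonds break, C8-H8, C11-N2 and C1-O4. C11-C8 rises to a double bond, C1-N2 rises to a triple bond, and C5-O10 drops to a single bond. The reacting atoms form a ring of eight atoms at the transition state.

How far has each bond changed there? For the ring bond and the hydroxyl bond, C11-N2 stands at 82% of its change in bond order at the transition state, and C1-O4 stands at 68% of its change in bond order. For the two new bonds, C5-O4 stands at 42% of its change in bond order, and O10-H8 stands at 14% of its change in bond order. The bond from carbon to hydrogen comes next: C8-H8 stands at 27% of its change in bond order.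

Where does that place the saddle point as a whole? In the calculation, on average the several forming and breaking bonds stand at 47% of their change in bond order, and the saddle point is central.

How high is the climb? The computed result is a barrier of 50.9 kcal/mol above the separate reactants. The two sides differ by a reaction energy of -3.6 kcal/mol. The back reaction has a 54.5 kcal/mol reverse barrier above the separate products.

Answer: a barrier of 50.9 kcal/mol above the separate reactants at B3LYP-D3/TZVP; a central transition state. A second calculation, at the more reliable ωB97M-V/def2-TZVP//B3LYP-D3(BJ)/def2-SVP and with each molecule at its lowest located minimum, gives this step a forward barrier of 61.8 kcal/mol and a reaction energy of -13.7 kcal/mol.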